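The bonds to be made and broken carry their atom labels in the reaction as drawn, `C[N:1](O)[CH2:7][NH:3][C:6](N)=O>>[NH:3]=[CH2:7].C[N:1](O)[C:6](N)=O`. The steps classed with this one are steps that start from one molecule, taken from a public data set and computed anew; they share one pattern of bonds with it: a carbon-nitrogen bond forms, two carbon-nitrogen bonds break and a carbon-nitrogen single bond becomes a double bond. Membership goes by the changing bonds and by which of them share an atom, not by what else the molecule bears; the largest member has 10 non-hydrogen atoms. N1-C6 forms in the same step in which N3-C6 and C7-N1 break. C7-N3 rises to a double bond. The reactant `C[N:1](O)[CH2:7][NH:3][C:6](N)=O` is a urea with a substituent on one nitrogen. Its carbonyl carbon C6 bears a double-bonded oxygen, an unlabelled amino group and N3. N3 carries one hydrogen and joins C6 to the methylene carbon C7, which bears two hydrogens. The other bond of C7 goes to N1, a nitrogen with three substituents: C7, a methyl group and a hydroxyl group. At the saddle point the reacting atoms N1, C7, N3 and C6 form a ring of four atoms. The products are methanimine `[CH2:7]=[NH:3]`, with the methylene carbon C7 doubly bonded to N3, and `C[N:1](O)[C:6](N)=O`, a urea in which C6 now bears N1, and with it the methyl and hydroxyl groups, at the place that N3 held. Electronic energies in the gas phase, barriers from the minimum at the reactant end of the path; both levels on geometries from B3LYP-D3(BJ)/def2-SVP. This step's barrier reads 63.1 kcal/mol at M06-2X/def2-TZVP and 62.0 kcal/mol at ωB97M-V/def2-TZVP, a move by -1.1 kcal/mol. Among the 162 steps of its class computed alike the median move is -1.2 kcal/mol; between -1.9 kcal/mol and -0.5 kcal/mol lie eight of ten: this step lies inside that span. What carries over to a next step computed alike is the barrier at M06-2X/def2-TZVP plus the class's median, with an allowance of 0.7 kcal/mol, as an estimate of the barrier at ωB97M-V/def2-TZVP: in the class itself that held for eight of ten or more of the steps. Taken as it is, this step's barrier at M06-2X/def2-TZVP misses the one at ωB97M-V/def2-TZVP by 1.1 kcal/mol; adding the median gives 61.9 kcal/mol and leaves 0.1 kcal/mol: within the allowance. The 162 steps counted include this step.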